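The reactant `C[N:2]([CH2:5][CH:6]=[CH2:3])[C:8](C1OCCO1)=[CH2:1]` holds a nitrogen, N2, that bears three carbon groups: a methyl group, an allyl chain running through C5, C6 and C3, and the vinyl carbon C8. C8 is doubly bonded to the terminal methylene C1 and also carries a five-membered ring with two oxygen atoms, attached through the carbon that lies between the oxygens. Counting along the chain from C1 gives C1, C8, N2, C5, C6, C3: two terminal methylene carbons separated by four atoms, with a double bond at each end of the chain. In the product `C/[N:2]=[C:8](/C1OCCO1)[CH2:1][CH2:3][CH:6]=[CH2:5]` these two ends are joined. C1-C3 forms and N2-C5 breaks. C8-N2 rises to a double bond, and C5-C6 rises to a double bond. C1-C8 drops to a single bond, and C6-C3 drops to a single bond. The methyl group stays on N2 and the ring with the two oxygens stays on C8, so neither takes part in the change of bonds. At the saddle point the reacting atoms form a ring of six atoms in the boat shape. The geometries of the saddle point and of the minima on both sides were optimised at B3LYP-D3(BJ)/def2-SVP in the gas phase; every other level enters as a single point on those structures.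

How high is the barrier of this step, and what does the choice among these levels do to the number? The convention comes ahead of any energy: unless something else is named, an energy here is an electronic energy at B3LYP-D3(BJ)/def2-SVP in the gas phase, and a barrier is counted from the reactant at its lowest located minimum.

The shifts are taken level by level, beginning with the other basis set for the geometry's own functional. Set against B3LYP-D3(BJ)/def2-SVP, B3LYP-D3(BJ)/6-31G(d)//B3LYP-D3(BJ)/def2-SVP lowers the barrier, counted from the reactant at its lowest located minimum, by 3.3 kcal/mol, both in electronic energy in the gas phase. The next two levels share a second functional. Set against B3LYP-D3(BJ)/def2-SVP, PBE0-D3(BJ)/def2-SVP//B3LYP-D3(BJ)/def2-SVP raises the barrier, counted from the reactant at its lowest located minimum, by 4.3 kcal/mol, both in electronic energy in the gas phase. With the other basis set of that pair, set against B3LYP-D3(BJ)/def2-SVP, PBE0-D3(BJ)/def2-TZVP//B3LYP-D3(BJ)/def2-SVP raises the barrier, counted from the reactant at its lowest located minimum, by 1.2 kcal/mol, both in electronic energy in the gas phase. Two levels remain, and they share one basis set. Set against B3LYP-D3(BJ)/def2-SVP, M06-2X/6-311+G(d,p)//B3LYP-D3(BJ)/def2-SVP raises the barrier, counted from the reactant at its lowest located minimum, by 3.2 kcal/mol, both in electronic energy in the gas phase. For the other of the two, set against B3LYP-D3(BJ)/def2-SVP, ωB97X-D/6-311+G(d,p)//B3LYP-D3(BJ)/def2-SVP raises the barrier, counted from the reactant at its lowest located minimum, by 4.8 kcal/mol, both in electronic energy in the gas phase.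

What are the barriers themselves? According to the calculation, keeping the structures of the saddle point and of the minima on both sides as B3LYP-D3(BJ)/def2-SVP gave them, the barrier in electronic energy above the reactant at its lowest located minimum in the gas phase is 41.8 kcal/mol at B3LYP-D3(BJ)/def2-SVP, 38.4 kcal/mol at B3LYP-D3(BJ)/6-31G(d), 45.0 kcal/mol at M06-2X/6-311+G(d,p), 46.1 kcal/mol at PBE0-D3(BJ)/def2-SVP, 43.0 kcal/mol at PBE0-D3(BJ)/def2-TZVP and 46.6 kcal/mol at ωB97X-D/6-311+G(d,p).

Which side of the step lies where in energy? At the geometry's own level the step has a -5.5 kcal/mol reaction energy in electronic energy between the separate, relaxed molecules of the two sides at B3LYP-D3(BJ)/def2-SVP in the gas phase. The single point with the other basis set yields a -8.5 kcal/mol reaction energy in electronic energy between the separate, relaxed molecules of the two sides at B3LYP-D3(BJ)/6-31G(d)//B3LYP-D3(BJ)/def2-SVP in the gas phase. Then comes a -5.6 kcal/mol reaction energy in electronic energy between the separate, relaxed molecules of the two sides at PBE0-D3(BJ)/def2-SVP//B3LYP-D3(BJ)/def2-SVP in the gas phase. Its partner level has a -6.8 kcal/mol reaction energy in electronic energy between the separate, relaxed molecules of the two sides at PBE0-D3(BJ)/def2-TZVP//B3LYP-D3(BJ)/def2-SVP in the gas phase. The computed value at the next level is a -7.0 kcal/mol reaction energy in electronic energy between the separate, relaxed molecules of the two sides at M06-2X/6-311+G(d,p)//B3LYP-D3(BJ)/def2-SVP in the gas phase. The series closes with a -8.1 kcal/mol reaction energy in electronic energy between the separate, relaxed molecules of the two sides at ωB97X-D/6-311+G(d,p)//B3LYP-D3(BJ)/def2-SVP in the gas phase.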